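Five atoms make up the ring in which the bonds change, three nitrogens from one molecule and two carbons from the other: `CC[N:6]=[N+:2]=[N-:9].C/[CH:5]=[CH:8]/[N+](=O)[O-]>>CC[N:6]1[N:2]=[N:9][C@H:8]([N+](=O)[O-])[C@H:5]1C`. The first molecule is ethyl azide, a chain of three nitrogens. N6 carries the ethyl group, N2 in the middle carries the formal plus charge, and N9 at the other end carries the formal minus charge. The second molecule is an alkene with one substituent on each carbon of its double bond, drawn as the E isomer. C5 bears a methyl group and one hydrogen, and C8 bears a nitro group and one hydrogen. For a synthetic chemist the job is to add the two ends of the azide across that double bond. N6-C5 forms at the carbon with the methyl group, and N9-C8 forms at the carbon with the nitro group. C5-C8 drops to a single bond, and N6-N2 drops to a single bond. What is new in the product is a five-membered ring with three nitrogens in a row, where N6 now bears three single bonds and C5 and C8 are each drawn as stereocentres.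

The numbers of 48 reactions of our own computing, each, as drawn, a 1,3-dipolar cycloaddition of an azide to an alkene, stand together on a card (a summary in numbers, counted over reactions of one class) of this reaction's class; these reactions all pair an azide with an (E)-1,2-disubstituted alkene. At ωB97M-V/def2-TZVP//B3LYP-D3(BJ)/def2-SVP in the gas phase, all energies are electronic; a barrier counts from the separated molecules. The card's barriers: median 16.8 kcal/mol; eight in ten from 12.6 kcal/mol to 20.8 kcal/mol. The card's test on itself: each member is left out in turn and given the median of the others; the mean absolute error is 2.6 kcal/mol, and 46% of the estimates lie within two kcal/mol. Left out in its turn, this reaction is given 16.8 kcal/mol. This reaction's barrier from the calculation itself is 14.6 kcal/mol. This barrier lies inside the span in which eight of ten of the card's barriers lie. The estimate stands 2.2 kcal/mol too high, which is about as large as the 2.6 kcal/mol that the card errs by on the mean. At the saddle point, N6-C5 measures 2.03 Å to 2.16 Å in eight of ten of the card's reactions, 2.09 Å by the card's estimate and 2.01 Å in the calculation; N9-C8 measures 2.05 Å to 2.26 Å in eight of ten of the card's reactions, 2.14 Å by the card's estimate and 2.25 Å in the calculation. Of the two forming bonds, estimate and calculation have the same one as the longer: N9-C8.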